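The task is to follow one reaction along its path, from the two reactant molecules to the ring that they give. At the reactant end of the path there are two molecules, `c1ccc([C:9]#[N+:6][S-:1])cc1` and `CNC(=O)[CH:5]=[CH2:4]`, with every bond as drawn. The reaction as drawn is `c1ccc([C:9]#[N+:6][S-:1])cc1.CNC(=O)[CH:5]=[CH2:4]>>CNC(=O)[C@H:5]1[C:9](c2ccccc2)=[N:6][S:1][CH2:4]1`.

In the molecule with the phenyl ring, C9 carries that ring, C9-N6 is a triple bond, and N6 carries S1; the formal charges are plus on N6 and minus on S1. In the other molecule, C5-C4 is a double bond; C4 is a methylene end, and C5 carries one hydrogen and the amide group, whose nitrogen bears a methyl group. As drawn, from left to right, this step is a 1,3-dipolar cycloaddition of a nitrile sulfide to an alkene.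

Two bonds form: C9-C5 and S1-C4. C5-C4 drops to a single bond. C9-N6 is drawn as a triple bond on the left and as a double bond on the right. The product as drawn holds a five-membered ring with one sulfur atom, one nitrogen atom and three carbon atoms. The phenyl ring stays on C9 and the amide group stays on C5, and C4 stands between C5 and S1.

Unless something else is named, an energy here is an electronic energy at B3LYP-D3(BJ)/def2-SVP in the gas phase and a barrier is counted from the complex of the two partners. Bond orders are Wiberg bond orders in the IAO basis. The path runs in one stage. The atoms to look at are C9 and C5, and S1 and C4. The point at 3% of the stretch of the path in which the bonds change has an electronic energy at B3LYP-D3(BJ)/def2-SVP in the gas phase of 5.1 kcal/mol above the complex of the two partners, with 2.74 Å for C9-C5 (bond order 0.04), 2.98 Å for S1-C4 (0.08).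

Where does the transition state lie? The transition state is reached at 42% of the stretch of the path in which the bonds change. What lengths do C9-C5 and S1-C4 have there? The point at 42% of the stretch of the path in which the bonds change has an electronic energy at B3LYP-D3(BJ)/def2-SVP in the gas phase of 11.0 kcal/mol above the complex of the two partners, with 2.28 Å for C9-C5 (bond order 0.27), 2.63 Å for S1-C4 (0.30). How high is the barrier? The calculation finds a barrier that comes to 11.0 kcal/mol above the complex of the two partners, in electronic energy at B3LYP-D3(BJ)/def2-SVP in the gas phase. Beside it stands a barrier that comes to 13.3 kcal/mol above the complex of the two partners, in electronic energy at ωB97M-V/def2-TZVP//B3LYP-D3(BJ)/def2-SVP in the gas phase. How far have the bond changes come at the transition state? Judged by how far the bond changes have come at the transition state, 29% on average (under 40% early, over 60% late), the transition state is early; the per cent of the stretch says where it lies on the way, which is another measure. The optimised transition state has the s-trans shape: the non-reacting carbonyl group on C5 has its oxygen on the side of its bond to C5 away from the double bond C5-C4.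

Past the saddle point, the atoms to look at are again C9, C5, S1 and C4. The point at 77% of the stretch of the path in which the bonds change has an electronic energy at B3LYP-D3(BJ)/def2-SVP in the gas phase of 6.0 kcal/mol below the complex of the two partners, with 1.81 Å for C9-C5 (bond order 0.78), 2.31 Å for S1-C4 (0.75). At 77% of that stretch the path is not yet at its end: the energy there lies 27.8 kcal/mol above the minimum at the product end of the path. The step has a reaction energy that comes to -33.8 kcal/mol between the minima at the two ends of the path, in electronic energy at B3LYP-D3(BJ)/def2-SVP in the gas phase. For steps of this kind the more reliable ωB97M-V/def2-TZVP puts the reaction energy about 10 kcal/mol lower than B3LYP-D3(BJ)/def2-SVP does, which would make it about -44 kcal/mol for this step.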